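The case under discussion is the step `FC(F)(F)c1ccc([S@H+:1][SiH2-:3])cc1>>FC(F)(F)c1ccc([S:1][SiH3:3])cc1`. As drawn, from left to right, this step is a shift of a hydrogen from sulfur to silicon in the Lewis adduct of a silylene with a single thiol molecule, the second half of the insertion into the S-H bond, computed in the gas phase.

In the reactant, S1 bears three groups: H1, Si3 and a benzene ring, which it holds through one ring carbon. A trifluoromethyl group stands on the ring carbon para to that position. S1 carries a formal positive charge, and the drawing gives it a defined configuration. Its neighbour Si3 carries a formal negative charge and has two hydrogens of its own besides its bond to S1. The two formal charges therefore stand on adjacent atoms. The reacting hydrogen H1 is the one hydrogen on S1. One bond forms in the step, Si3-H1, and one breaks, S1-H1. In the product, S1 has two neighbours, the ring carbon and Si3, and the drawing assigns it no configuration. Si3 has four neighbours, S1 and three hydrogens, the former H1 among them. Neither atom carries a formal charge in the product, which is a neutral molecule with the sulfur between the ring and a silyl group.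

Every barrier here is an electronic energy at B3LYP-D3(BJ)/def2-SVP; a solvent model enters by single points alone, on the geometries optimised in the gas phase; barriers are heights above the reactant at its lowest located minimum. This step has a barrier of 11.5 kcal/mol in the gas phase and one of 15.9 kcal/mol in a conductor-like polarizable continuum model of acetonitrile: the change of medium shifts the barrier by +4.4 kcal/mol. Taking the 141 counted steps of the class together, a median shift of +3.7 kcal/mol is found, and a span of +2.8 kcal/mol to +4.6 kcal/mol for eight of ten; this step, itself counted, lies within that span. If a further step of this class is in question, the estimate of the barrier in the conductor-like model of acetonitrile is the value in the gas phase plus 3.7 kcal/mol; the margin on that is 0.9 kcal/mol, the span's greatest distance from the median; what the margin covers is the shift's spread among the counted steps, not a model's error. Worked through for this step, 11.5 kcal/mol plus 3.7 kcal/mol equals 15.2 kcal/mol; the barrier computed in the conductor-like model of acetonitrile is 15.9 kcal/mol, so that 0.7 kcal/mol lies between the two, inside the margin; had nothing been added, 4.4 kcal/mol would lie between the two.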